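In `F[C@H:9]1[CH2:3][CH:6]=[N:5]1`, fluorine sits on C9, a ring carbon that also carries one hydrogen and is bonded to N5 and C3. C3 is a methylene group joined to C6, and C6 carries one hydrogen and a double bond to N5. The ring as drawn has four atoms. The step runs from this ring to the open chain `F/[CH:9]=[N:5]\[CH:6]=[CH2:3]`.

What has to change to get there? C3-C9 breaks. C3-C6 rises to a double bond, N5-C9 rises to a double bond, and C6-N5 drops to a single bond. As drawn, from left to right, this step is a four-electron ring opening of a 1-azetine.

A careful reader now has three questions. How high is the saddle point between the two ends? Does that height stay put when the method of calculation is changed? And where does the step end, relative to its start?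

A height means nothing until its terms are named, so those come before any figure. Here, unless something else is named, an energy here is an electronic energy at ωB97M-V/def2-TZVP on geometries from B3LYP-D3(BJ)/def2-SVP in the gas phase, and a barrier is counted from the reactant at its lowest located minimum. On that footing, the calculation finds a barrier of 43.7 kcal/mol in electronic energy above the reactant at its lowest located minimum at ωB97M-V/def2-TZVP//B3LYP-D3(BJ)/def2-SVP in the gas phase.

Is that figure the barrier, or one barrier among several? The same optimised structures can be given other energies. The barrier in electronic energy above the reactant at its lowest located minimum in the gas phase, always with the saddle point and the minima on both sides as optimised at B3LYP-D3(BJ)/def2-SVP, comes to 40.6 kcal/mol at B3LYP-D3(BJ)/def2-SVP, 41.5 kcal/mol at B3LYP/6-31G(d), 39.7 kcal/mol at B3LYP-D3(BJ)/def2-TZVP, 43.7 kcal/mol at PBE0-D3(BJ)/def2-SVP and 43.7 kcal/mol at ωB97M-V/def2-TZVP.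

Five figures still leave a question open: what does each change do, set against the level that produced the geometries? First, in electronic energy in the gas phase, the change from B3LYP-D3(BJ)/def2-SVP to B3LYP/6-31G(d)//B3LYP-D3(BJ)/def2-SVP moves the barrier, counted from the reactant at its lowest located minimum, by 0.9 kcal/mol, which counts as about the same. Next, in electronic energy in the gas phase, the change from B3LYP-D3(BJ)/def2-SVP to B3LYP-D3(BJ)/def2-TZVP//B3LYP-D3(BJ)/def2-SVP moves the barrier, counted from the reactant at its lowest located minimum, by 0.9 kcal/mol, which counts as about the same. Last, in electronic energy in the gas phase, the change from B3LYP-D3(BJ)/def2-SVP to PBE0-D3(BJ)/def2-SVP//B3LYP-D3(BJ)/def2-SVP raises the barrier, counted from the reactant at its lowest located minimum, by 3.1 kcal/mol.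

That leaves the third question, the end of the path. The step has a -6.5 kcal/mol reaction energy in electronic energy between the minima at the two ends of the path at ωB97M-V/def2-TZVP//B3LYP-D3(BJ)/def2-SVP in the gas phase. The calculation finds a -11.7 kcal/mol reaction energy in electronic energy between the minima at the two ends of the path at B3LYP-D3(BJ)/def2-SVP in the gas phase.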